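The bonds to be made and broken are read by their atom labels from `CC[C:9](C)=[N+:8]=[N-:4].CC(C)[C:6]#[C:5]C>>CC[C@@:9]1(C)[N:8]=[N:4][C:6](C(C)C)=[C:5]1C`. The step drawn here, read from left to right, is a 1,3-dipolar cycloaddition of a diazo compound to an alkyne. Two bonds form, C9-C5 and N4-C6, and no bond is drawn as breaking. The diazo compound is `CC[C:9](C)=[N+:8]=[N-:4]`: C9 carries a methyl group and an ethyl group and is double-bonded to N8, which bears the formal plus charge, and N8 is double-bonded to the terminal N4, which bears the formal minus charge. The alkyne is `C[C:5]#[C:6]C(C)C`: C5 carries a methyl group and C6 carries an isopropyl group. C9-N8 drops to a single bond, and C5-C6 goes from a triple bond to a double bond. The product is `CC[C@@:9]1(C)[N:8]=[N:4][C:6](C(C)C)=[C:5]1C`, with both formal charges gone. C9, N8, N4, C6 and C5 make up its five-membered ring, which holds a nitrogen-nitrogen double bond and a carbon-carbon double bond. C9 carries four different groups, methyl, ethyl, N8 and C5, and is drawn as a stereocentre of one configuration. Every barrier here is an electronic energy at B3LYP-D3(BJ)/def2-SVP; the geometries are those optimised in the gas phase, and a solvent model enters by single-point energies on them; barriers are heights above the separated molecules. The barrier of this step is 12.1 kcal/mol in the gas phase, 12.9 kcal/mol in a conductor-like polarizable continuum model of toluene; the shift with the change of medium is +0.8 kcal/mol. Taking the 739 counted steps of the class together, the barrier shifts by a median of +1.0 kcal/mol, in eight of ten steps by +0.1 kcal/mol to +1.7 kcal/mol; this step, itself not counted, lies within that span. Where a further step of this class comes in, add 1.0 kcal/mol to its barrier in the gas phase to estimate the one in the conductor-like model of toluene, in most cases within 0.9 kcal/mol, the span's greatest distance from the median; no error of a continuum model is in that margin, only the spread of the shift; more than half of the median shift is margin here (0.9 kcal/mol of 1.0 kcal/mol): the direction carries to a further step, the size much less so. Taking this step as the case, 12.1 kcal/mol plus 1.0 kcal/mol is 13.1 kcal/mol; in the conductor-like model of toluene the calculation finds 12.9 kcal/mol; the two lie 0.2 kcal/mol apart, inside the margin; the barrier in the gas phase, left as it is, lies 0.8 kcal/mol from the value computed in the conductor-like model of toluene.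

How often such an estimate holds was counted on some computed cases of the class; for further cases it may hold less often.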